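`C1CC1[N+:7](=[CH2:2])[O-:6].FC(F)(F)[N:1]=[CH2:5]`

Which atoms make up the ring in which the bonds change? At the saddle point it has five: C2, N7, O6, N1 and C5, labelled in `C1CC1[N+:7](=[CH2:2])[O-:6].FC(F)(F)[N:1]=[CH2:5]>>FC(F)(F)[N:1]1[O:6][N:7](C2CC2)[CH2:2][CH2:5]1`. As drawn, from left to right, this step is a 1,3-dipolar cycloaddition of a nitrone to an imine. This way round is one of two ways in which these two partners could add; calculation alone does not settle which way such partners take in an experiment.

What is the first molecule? In the nitrone, N7 bears a cyclopropyl group and a formal positive charge. N7 is double-bonded to the methylene carbon C2 and single-bonded to O6, which bears a formal negative charge.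

What is the second molecule? In the imine, N1 bears the trifluoromethyl group and is double-bonded to the methylene carbon C5.

Which bonds change? Two bonds form: C2-C5 forms between the two methylene carbons, and O6-N1 forms between the nitrone oxygen and the imine nitrogen. C2-N7 drops to a single bond, and C5-N1 drops to a single bond.

What is new in the product? It holds a five-membered ring in which the two methylene groups are joined and O6 is bonded to two nitrogens, N7 and N1. Neither N7 nor O6 carries a formal charge now.

Harmonic frequencies, geometries and energies all come from B3LYP-D3(BJ)/def2-SVP, gas phase; both barriers are heights above the separated molecules; throughout this class two molecules meet at the saddle point. The path computed for this step runs through the endo saddle point, though the exo one is lower in energy. No vibration is ever at rest; what all of them keep at absolute zero is the zero-point energy, and its change enters the barrier. This step's barrier is 8.7 kcal/mol in electronic energy and 10.3 kcal/mol with zero-point energy: a correction of +1.6 kcal/mol. The corrections of 65 counted steps of the class have a median of +2.0 kcal/mol; four fifths lie from +1.6 kcal/mol to +2.2 kcal/mol; the step told here lies at the lower end of that range. On a further step of the class add 2.0 kcal/mol to the electronic barrier and keep a margin of 0.4 kcal/mol: that held in at least four of five counted steps. 8.7 kcal/mol plus 2.0 kcal/mol makes 10.7 kcal/mol; computed: 10.3 kcal/mol; the gap, 0.4 kcal/mol, lies inside the margin.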